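How high is the barrier of this step, when one saddle point can be quoted as so many different numbers?

Begin with the drawing, `C/[CH:2]=[N+:9](/C)[O-:5].CCC/[CH:6]=[CH:3]/C>>CCC[C@H:6]1[C@H:2](C)[N:9](C)[O:5][C@@H:3]1C`, and look at what sits on the reacting atoms. C2 carries a methyl group and a hydrogen, and N9 carries a methyl group. O5 bears the negative formal charge and N9 the positive one. On the other partner, C3 carries a methyl group and C6 a propyl group. The new bonds C2-C6 and O5-C3 close a ring of five atoms, while C2-N9 and C6-C3 each drop to a single bond.

The step drawn here, read from left to right, is a 1,3-dipolar cycloaddition of a nitrone to an alkene.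

From these structures the forecaster reasoned that the barrier would depend mainly on the distortion of the reacting carbons. It expected the loss of conjugation in the nitrone to add to that cost. The forecaster reasoned that two pi bonds traded for two new single bonds would release energy. It expected the weak nitrogen-oxygen single bond of the product to hold that gain back.

Now to the numbers, and first to what they refer to: unless something else is named, an energy here is an electronic energy at ωB97M-V/def2-TZVP on geometries from B3LYP-D3(BJ)/def2-SVP in the gas phase and a barrier is counted from the separated molecules. On that footing the calculation gives a 16.5 kcal/mol barrier in electronic energy above the separated molecules at ωB97M-V/def2-TZVP//B3LYP-D3(BJ)/def2-SVP in the gas phase.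

The blind forecast of 18.0 kcal/mol for the barrier in electronic energy above the separated molecules at ωB97M-V/def2-TZVP//B3LYP-D3(BJ)/def2-SVP in the gas phase came out 1.5 kcal/mol too high, which counts as a hit.

The first correction brings an 18.2 kcal/mol barrier in electronic energy with zero-point energy above the separated molecules at ωB97M-V/def2-TZVP//B3LYP-D3(BJ)/def2-SVP in the gas phase. The enthalpy of activation is the heat content of the saddle point minus that of the separated molecules, with zero-point and thermal motion counted in. This saddle point has a 17.4 kcal/mol barrier in enthalpy above the separated molecules at ωB97M-V/def2-TZVP//B3LYP-D3(BJ)/def2-SVP in the gas phase. The next kind of energy brings a 31.7 kcal/mol barrier in free energy (harmonic, 1 atm) above the separated molecules at ωB97M-V/def2-TZVP//B3LYP-D3(BJ)/def2-SVP in the gas phase. Treating the low modes differently yields a 32.0 kcal/mol barrier in free energy (low modes after Grimme, 1 atm) above the separated molecules at ωB97M-V/def2-TZVP//B3LYP-D3(BJ)/def2-SVP in the gas phase. A change of standard state alone leads to a 29.8 kcal/mol barrier in free energy (harmonic, 1 M) above the separated molecules at ωB97M-V/def2-TZVP//B3LYP-D3(BJ)/def2-SVP in the gas phase. Both changes at once lead to a 30.1 kcal/mol barrier in free energy (low modes after Grimme, 1 M) above the separated molecules at ωB97M-V/def2-TZVP//B3LYP-D3(BJ)/def2-SVP in the gas phase.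

Keep the geometries and change the method: level after level on the same structures (the saddle point and the minima on both sides, from B3LYP-D3(BJ)/def2-SVP), the barrier in electronic energy above the separated molecules in the gas phase reads 11.0 kcal/mol at B3LYP-D3(BJ)/def2-SVP, 15.7 kcal/mol at M06-2X/6-311+G(d,p), 12.9 kcal/mol at M06-2X/6-31G(d) and 16.5 kcal/mol at ωB97M-V/def2-TZVP. Compare each with the level that made the geometries. With B3LYP-D3(BJ)/def2-SVP as the reference, M06-2X/6-311+G(d,p)//B3LYP-D3(BJ)/def2-SVP gives a barrier, counted from the separated molecules, that is 4.7 kcal/mol higher, in electronic energy in the gas phase. Next, with B3LYP-D3(BJ)/def2-SVP as the reference, M06-2X/6-31G(d)//B3LYP-D3(BJ)/def2-SVP gives a barrier, counted from the separated molecules, that is 1.9 kcal/mol higher, in electronic energy in the gas phase.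

Solvent comes last, and each solvent appears in two models. At B3LYP-D3(BJ)/def2-SVP, in electronic energy, a conductor-like polarizable continuum model of acetonitrile in place of the gas phase raises the barrier, counted from the separated molecules, by 3.2 kcal/mol. Then, at B3LYP-D3(BJ)/def2-SVP, in electronic energy, the SMD (solvation model based on density) continuum model of acetonitrile in place of the gas phase raises the barrier, counted from the separated molecules, by 3.4 kcal/mol. The second solvent comes next. At B3LYP-D3(BJ)/def2-SVP, in electronic energy, a conductor-like polarizable continuum model of toluene in place of the gas phase raises the barrier, counted from the separated molecules, by 1.7 kcal/mol. Then, at B3LYP-D3(BJ)/def2-SVP, in electronic energy, the SMD (solvation model based on density) continuum model of toluene in place of the gas phase raises the barrier, counted from the separated molecules, by 2.7 kcal/mol.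

Where does the step lead? The path has a reaction energy that comes to -27.4 kcal/mol in electronic energy between the minima at the two ends of the path at ωB97M-V/def2-TZVP//B3LYP-D3(BJ)/def2-SVP in the gas phase. The same path shows a reaction energy that comes to -21.5 kcal/mol in electronic energy between the minima at the two ends of the path at B3LYP-D3(BJ)/def2-SVP in the gas phase. The two sides, taken apart, give a reaction energy that comes to -34.1 kcal/mol in electronic energy between the separate, relaxed molecules of the two sides at ωB97M-V/def2-TZVP//B3LYP-D3(BJ)/def2-SVP in the gas phase.

The blind forecast of -27.0 kcal/mol for the reaction energy in electronic energy between the separate, relaxed molecules of the two sides at ωB97M-V/def2-TZVP//B3LYP-D3(BJ)/def2-SVP in the gas phase came out 7.1 kcal/mol too high.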